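Look at this reaction with me: `C[C@@H:5](O)[C:7](N)=[O:4]>>C[C@@H:5](O)[O+:4]=[C-:7]N`. The steps of one class all share one pattern of changing bonds between the same elements; in this step a carbon-oxygen bond forms and a carbon-carbon bond breaks; the members are steps that start from one molecule, taken from two public data sets and computed anew. The class takes in which changing bonds share an atom and leaves out all else in a structure; in size the members go up to 9 non-hydrogen atoms.

What sits on the reacting atoms? C5 is a saturated carbon that carries a hydroxyl group, a methyl group and a hydrogen, and it is drawn as a stereocentre. Its fourth bond goes to C7. And C7? That is the carbon of a primary amide group: it bears an amino group and a double bond to O4. You are looking at a single small molecule of six non-hydrogen atoms, with a three-carbon chain running from the methyl group through C5 to C7. Which bonds change? C5-C7 breaks and C5-O4 forms, in the same step, and the carbon C5, with everything it carries, passes from C7 to O4. Where do these three atoms stand at the saddle point? There, C5, C7 and O4 form a ring of three atoms. And what is new in the product? The three-carbon chain is gone: O4 now stands between C5 and C7 and bears a formal positive charge, while C7 bears a formal negative charge and has the amino group as its one substituent beside O4.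

Gas phase, electronic energies, barriers from the minimum at the reactant end of the path; the geometries come from B3LYP-D3(BJ)/def2-SVP. From M06-2X/def2-TZVP to ωB97M-V/def2-TZVP this step's barrier goes from 95.2 kcal/mol to 93.1 kcal/mol: by -2.1 kcal/mol. The 46 steps of its class computed alike show -0.8 kcal/mol in the median for that change, eight of ten between -3.0 kcal/mol and +0.3 kcal/mol: this step lies inside that span. A median move of -0.8 kcal/mol is less than the scatter around it: the allowance counts for more than the median; for a next step of this class computed alike, add the class's median to its barrier at M06-2X/def2-TZVP and allow 2.2 kcal/mol either way for the barrier at ωB97M-V/def2-TZVP: in the class itself that held for eight of ten or more of the steps. Taken as it is, this step's barrier at M06-2X/def2-TZVP misses the one at ωB97M-V/def2-TZVP by 2.1 kcal/mol; with the median added the sum reads 94.4 kcal/mol and misses by 1.3 kcal/mol: within the allowance. The 46 steps counted include this step.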